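`[CH2:9]=[NH+:7][CH2-:5].OC[C:4]#[CH:3]`

A student asks: when the group on C4 of the alkyne changes, which other quantity changes along with the barrier?

Let us take it in order, beginning with the drawing. Here is the hydroxymethyl member as a whole: `[CH2:9]=[NH+:7][CH2-:5].OC[C:4]#[CH:3]>>OC[C:4]1=[CH:3][CH2:9][NH:7][CH2:5]1`. One partner, `[CH2:9]=[NH+:7][CH2-:5]`, is the same in all twelve members. It is a chain of C9, N7 and C5, drawn with a positive charge on N7 and a negative charge on C5. The other partner is a terminal alkyne, here `[CH:3]#[C:4]CO`, in which C3 carries a hydrogen and C4 carries the group that varies. Two bonds form, C9-C3 and C5-C4. C9-N7 drops to a single bond. C3-C4 is drawn triple in the alkyne and double in the product, `OCC1=CCNC1`. At the transition state the reacting atoms form a ring of five atoms, and that holds for every member.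

What differs, then? The varied group sits directly on C4, one of the atoms that takes up a new bond, and the members can be sorted by the atom that joins the group to C4. Oxygen stands there in the methoxy and ethoxy members, as in `[CH:3]#[C:4]OC`. Sulfur stands there in the methylthio member, `[CH:3]#[C:4]SC`, and boron in the dimethoxyboryl member, `[CH:3]#[C:4]B(OC)OC`. The remaining eight have carbon on C4. Among those, the hydroxymethyl and methoxymethyl members carry an oxygen one carbon away from C4, and the cyclopropyl member carries a three-membered ring. The 4-methoxyphenyl, 4-fluorophenyl, 3-pyridyl and 2-pyridyl members carry a six-membered ring, and the 2-thienyl member carries a five-membered ring.

How high is the barrier for each? Before any number, one convention: the setting, unless another is named: electronic energy, ωB97M-V/def2-TZVP//B3LYP-D3(BJ)/def2-SVP, the gas phase, with a barrier measured from the separated molecules. We can go through the members in pairs. The two groups with oxygen one carbon away from C4 make the natural opening: the barrier in electronic energy above the separated molecules at ωB97M-V/def2-TZVP//B3LYP-D3(BJ)/def2-SVP in the gas phase for the hydroxymethyl member, -0.9 kcal/mol, and that for the methoxymethyl member, -0.7 kcal/mol, are about the same. Next, two six-membered rings stand side by side: the barrier in electronic energy above the separated molecules at ωB97M-V/def2-TZVP//B3LYP-D3(BJ)/def2-SVP in the gas phase for the 3-pyridyl member, 0.5 kcal/mol, is lower than that for the 4-methoxyphenyl member, 2.2 kcal/mol. Now a sulfur group meets a three-membered ring: the barrier in electronic energy above the separated molecules at ωB97M-V/def2-TZVP//B3LYP-D3(BJ)/def2-SVP in the gas phase for the cyclopropyl member, 2.4 kcal/mol, is higher than that for the methylthio member, -2.4 kcal/mol. The two members with oxygen directly on C4 form the next pair: the barrier in electronic energy above the separated molecules at ωB97M-V/def2-TZVP//B3LYP-D3(BJ)/def2-SVP in the gas phase for the methoxy member, 0.6 kcal/mol, and that for the ethoxy member, 1.0 kcal/mol, are about the same. Then a fluorinated ring meets the boron group: the barrier in electronic energy above the separated molecules at ωB97M-V/def2-TZVP//B3LYP-D3(BJ)/def2-SVP in the gas phase for the 4-fluorophenyl member, 1.2 kcal/mol, is higher than that for the dimethoxyboryl member, -4.4 kcal/mol. In the final pair, a ring atom other than carbon stands next to the point of attachment: the barrier in electronic energy above the separated molecules at ωB97M-V/def2-TZVP//B3LYP-D3(BJ)/def2-SVP in the gas phase for the 2-pyridyl member, -1.0 kcal/mol, is lower than that for the 2-thienyl member, 1.3 kcal/mol. Over the twelve members the calculation spans a range of 6.8 kcal/mol between the lowest and the highest value of the barrier in electronic energy above the separated molecules at ωB97M-V/def2-TZVP//B3LYP-D3(BJ)/def2-SVP in the gas phase in the series.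

Now we can look for a quantity that moves with these values, one at a time. Bond orders are Wiberg bond orders in the IAO basis and charges are IAO charges, at B3LYP-D3(BJ)/def2-SVP.

Where on the path does the saddle point stand? The transition state is early in all twelve members. To put figures on that, take two members with different groups. On average the two forming bonds stand at 16% of their change in bond order at the transition state of the hydroxymethyl member. For comparison, on average the two forming bonds stand at 14% of their change in bond order at the transition state of the dimethoxyboryl member.

How evenly do the two new bonds share the change? C9-C3 and C5-C4 are about equally far along at the transition state of the hydroxymethyl member, and C5-C4 and C9-C3 are about equally far along at the transition state of the methoxy member. The evenness can also be given as one number. The calculation assigns the hydroxymethyl group a synchronicity of 0.96 at the transition state of the hydroxymethyl member. The boron group comes out with a synchronicity of 0.70 at the transition state of the dimethoxyboryl member.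

What about the geometry? Three members with three different atoms on C4 will serve as samples. Their optimised structures have C9-C3 measuring 2.73 Å at the transition state of the methoxy member, C9-C3 measuring 2.52 Å at the transition state of the hydroxymethyl member and C9-C3 measuring 2.41 Å at the transition state of the dimethoxyboryl member.

The charges remain, and here the members themselves are the contrast. Take C3, the alkyne carbon that carries the hydrogen, in the same three members. The calculation assigns C3 with a charge of -0.37 e at the transition state of the methoxy member, C3 with a charge of -0.26 e at the transition state of the hydroxymethyl member and C3 with a charge of -0.22 e at the transition state of the dimethoxyboryl member.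

Now to the atom that carries the varied group, C4. In rising order of the charge on C4 at the transition state: the methylthio member, -0.24 e; the dimethoxyboryl member, -0.18 e; the hydroxymethyl member, -0.08 e, and the methoxymethyl member, -0.08 e, and the 2-thienyl member, -0.07 e, and the 3-pyridyl member, -0.07 e, and the 4-fluorophenyl member, -0.07 e, and the 4-methoxyphenyl member, -0.07 e, and the 2-pyridyl member, -0.06 e, and the cyclopropyl member, -0.06 e, about the same; the ethoxy member, 0.12 e, and the methoxy member, 0.12 e, about the same.

Does the charge on C4 at the transition state go along with the barrier here?

Among the twelve members, in twenty-six of the thirty-one pairs that differ in both, the lower barrier in electronic energy above the separated molecules at ωB97M-V/def2-TZVP//B3LYP-D3(BJ)/def2-SVP in the gas phase goes with the more negative charge on C4 at the transition state, in the other five with the more positive; in nineteen further pairs the barrier differs though that charge does not.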